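`CC(C)/[C:4](=[CH:9]/[CH-:6][N+:1](C)=[CH2:5])[CH3:10]`

Bonds to make and break: H10-C5 and H10-C10, in the reaction `CC(C)/[C:4](=[CH:9]/[CH-:6][N+:1](C)=[CH2:5])[CH3:10]>>CC(C)[C:4](/[CH:9]=[CH:6]\[N:1](C)[CH3:5])=[CH2:10]`. The step drawn here, read from left to right, is a [1,6] shift of hydrogen from a methyl group, cis to the dipole on the far carbon of the vinyl group, to the methylene end of a vinyl azomethine ylide, giving an N-methyl-1-aminodiene.

Notes on the two sides. The left side is the ylide, a single neutral molecule with a formal plus on N1 and a formal minus on C6. The right side is the aminodiene, with no formal charges at all. H10 sits on C10 on the left and on C5 on the right, so H10-C5 is the new bond and H10-C10 is the one gone. C5 is a methylene carbon on the left and a methyl carbon on the right; C10 is a methyl carbon on the left and a methylene carbon on the right. The chain that links these two carbons runs C10, C4, C9, C6, N1, C5: six atoms. Along it, the drawn double bonds change places. N1-C5 drops to a single bond, and so does C4-C9. C9-C6 rises to a double bond, and so does C10-C4. The new C9-C6 double bond is drawn with C4 and N1 cis to each other. Off the chain, a methyl group sits on N1 and an isopropyl group on C4; on the left side that isopropyl group is drawn trans to C6.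

For both reaction energies the reactant side's energy is taken off the product side's: a difference between the reactant and the product, each at its lowest located minimum; energies, geometries and harmonic frequencies alike come from B3LYP-D3(BJ)/def2-SVP, gas phase; the class is one in which one molecule becomes another; free energies are for ideal gases at 298.15 K, each species at 1 atm; the entropy term of a correction is minus that temperature times the change of entropy, so a loss of entropy gives it a plus sign. This step's reaction energy is -20.5 kcal/mol in electronic energy and -18.6 kcal/mol in free energy: a correction of +1.9 kcal/mol. By itself the entropy term is +1.3 kcal/mol: no molecule is gained or lost, so almost none of the free motion becomes vibration, or vibration free motion; the remaining +0.6 kcal/mol of the correction comes from zero-point energy and thermal enthalpy. Over 17,607 computed steps of every class in which one molecule becomes another (up to 26 non-hydrogen atoms), the corrections centre on a median of +0.1 kcal/mol, with four in five between -1.6 kcal/mol and +3.1 kcal/mol; so the rule by the count of molecules reads, for a step of no known class: its electronic reaction energy unchanged, with 3.0 kcal/mol as the margin. Narrowed to this class (127 counted steps) the median correction is +1.4 kcal/mol and four in five fall between +0.3 kcal/mol and +2.5 kcal/mol; this step's own correction lies inside that range. The class's own rule puts the reaction energy in free energy of a further step of the class at its electronic reaction energy plus 1.4 kcal/mol, margin 1.1 kcal/mol, that range's farthest reach from its median, which covers at least four in five of the counted steps; a margin here is on the correction alone, not on the reaction energy's own accuracy; a class whose margin is over half of its median (1.1 kcal/mol on 1.4 kcal/mol) settles the correction's sign in four cases of five and leaves its size between +0.3 kcal/mol and +2.5 kcal/mol: the sign carries over, the amount does not. This step by the count of molecules: -20.5 kcal/mol unchanged, against -18.6 kcal/mol from the calculation, a gap of 1.9 kcal/mol, inside the count's margin of 3.0 kcal/mol. Worked with the class's median, -20.5 kcal/mol plus 1.4 kcal/mol comes to -19.1 kcal/mol, which lies 0.5 kcal/mol from the computed -18.6 kcal/mol, inside the class's margin of 1.1 kcal/mol; here the class's rule comes nearer.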